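Which bonds have to be made and which broken in the step `CNC(=O)[CH2:3][CH2:4][O:7][C:2](SC)=[S:9]>>CNC(=O)[CH:3]=[CH2:4].CS[C:2](=[O:7])[SH:9]`?

As drawn, from left to right, this step is a Chugaev elimination. H3-S9 forms, while H3-C3 and C4-O7 break. H3 passes from C3 to S9, and O7 leaves C4. C3-C4 rises to a double bond, O7-C2 rises to a double bond, and C2-S9 drops to a single bond. The reactant is a xanthate: C2 carries O7, the thione sulfur S9, and a further sulfur bearing a methyl group. O7 links C2 to a chain of two methylene carbons, C4 and C3, which ends at an amide carbonyl carbon; the amide nitrogen bears one hydrogen and one methyl group. C3 is the methylene bonded to that carbonyl carbon, and H3 is one of its two hydrogens. C4 is the methylene bonded to O7. The product side holds two separate molecules. One is an acrylamide with a methyl group on nitrogen: C3 bears one hydrogen and the carbonyl carbon, and C4 is a methylene end. The other is a dithiocarbonate: C2 carries O7 as its carbonyl oxygen, S9 as a thiol sulfur bearing the former H3, and the sulfur with the methyl group. At the transition state, the reacting atoms form a ring of six atoms.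

Only the level of the energy changes: the geometries are those of B3LYP-D3(BJ)/def2-SVP; all energies are electronic energies in the gas phase; by reaction energy is meant the difference between the separate, relaxed molecules of the two sides. The reaction energy of this step is 7.4 kcal/mol at B3LYP/def2-SVP, 16.6 kcal/mol at B3LYP-D3(BJ)/def2-SVP: a shift of +9.2 kcal/mol. Among the 148 steps counted for this class, the same change of level shifts the reaction energy by +7.6 kcal/mol in the median, by +5.4 kcal/mol to +10.0 kcal/mol in eight of ten; among those counted, this step lies inside that span. On a further step of the class, its reaction energy at B3LYP/def2-SVP plus 7.6 kcal/mol stands for the one at B3LYP-D3(BJ)/def2-SVP, give or take 2.4 kcal/mol, as far as that span reaches from the median; the margin is on the shift between the two levels alone, not on how accurate either level is. This step by the rule: 7.4 kcal/mol plus 7.6 kcal/mol comes to 15.0 kcal/mol, against 16.6 kcal/mol at B3LYP-D3(BJ)/def2-SVP, 1.6 kcal/mol away, inside the margin.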